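`O=C(c1ccc(-[c:2]2[n:4][s:3][c:5](=O)[o:7]2)o1)C(F)(F)F>>O=C(c1ccc([C:2]#[N+:4][S-:3])o1)C(F)(F)F.O=[C:5]=[O:7]`

`O=[c:5]1[o:7][c:2](-c2ccc(-c3cc(F)cc(F)c3)o2)[n:4][s:3]1>>O=[C:5]=[O:7].Fc1cc(F)cc(-c2ccc([C:2]#[N+:4][S-:3])o2)c1`

The two reactions drawn here belong to one class: read from left to right, each is a loss of carbon dioxide from a 1,3,4-oxathiazol-2-one to a nitrile sulfide.

What stays the same in both reactions is the five-membered ring and the furan that carries it. The ring runs C2, N4, S3, C5, O7 and back to C2; C5 bears an exocyclic carbonyl oxygen, and C2 is bonded to a furan carbon next to the furan oxygen. In the trifluoroacetyl member and in the 3,5-difluorophenyl member alike, two ring bonds break, C2-O7 and S3-C5, and no new bond forms between atoms that were apart. C5-O7 rises to a double bond, and C2-N4 is drawn as a triple bond in the product. N4 stays joined to S3. The products are carbon dioxide, made of C5, O7 and the carbonyl oxygen, and a nitrile sulfide that keeps the furan on C2, with a formal positive charge on N4 and a formal negative charge on S3. The one group that is changed stands on the other carbon flanking the furan oxygen. In the trifluoroacetyl member that carbon carries a ketone carbonyl with a trifluoromethyl group on it; in the 3,5-difluorophenyl member it carries a phenyl ring with two fluorine atoms, each meta to the furan. The group sits on no atom of the five-membered ring and on no atom bonded to one; the furan ring lies between it and the reacting atoms.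

At 1.0 kcal/mol or less a gap counts as too close to call; the geometries come from the gas phase for both media; electronic energy and the level B3LYP-D3(BJ)/def2-SVP hold for every barrier here; for either member a barrier is the height above the reactant at its lowest located minimum.

In the gas phase the calculation gives 36.0 kcal/mol for the trifluoroacetyl member and 35.4 kcal/mol for the 3,5-difluorophenyl member: the two lie 0.6 kcal/mol apart, too close to call.

The barriers in a conductor-like polarizable continuum model of toluene are 36.6 kcal/mol for the trifluoroacetyl member and 35.5 kcal/mol for the 3,5-difluorophenyl member: the two lie 1.1 kcal/mol apart, and the 3,5-difluorophenyl member has the lower barrier.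

With the change of medium the trifluoroacetyl member's barrier moves by +0.6 kcal/mol and the 3,5-difluorophenyl member's by +0.1 kcal/mol; the 3,5-difluorophenyl member's barrier less the trifluoroacetyl member's makes a gap of -0.6 kcal/mol before the change and of -1.1 kcal/mol after, a move of 0.5 kcal/mol.

Across 189 counted pairs of 157 reactions in this class, a single barrier moves by a median of 0.5 kcal/mol, the gap of a pair by a median of 0.3 kcal/mol, signs left aside; eight of ten gaps keep within 0.6 kcal/mol; 73 of the pairs have a gap that is called in the gas phase: in the conductor-like model of toluene the order is kept in 63 of these, turned round in none and too close to call in 10; this pair is one of those counted.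

If a further pair of this class is in question, take the gap in the gas phase as the estimate of the gap in the conductor-like model of toluene, usually to within 0.6 kcal/mol; a single barrier moves further, though by less than twice as much: 0.5 kcal/mol in the median against 0.3 kcal/mol; the 0.6 kcal/mol comes from the spread of the gaps' moves and holds nothing of the error of the continuum model.

This pair's gap moves by 0.5 kcal/mol, within the 0.6 kcal/mol that eight of ten keep; the order of the two is too close to call in the gas phase and called in the conductor-like model of toluene, with the 3,5-difluorophenyl member the lower.

How often such an estimate holds was counted on some computed cases of the class; for further cases it may hold less often.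

With the geometries unchanged, a better level, ωB97M-V/def2-TZVP, gives gas-phase barriers of 45.3 kcal/mol for the trifluoroacetyl member and 43.9 kcal/mol for the 3,5-difluorophenyl member.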